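Which bonds are made and which are lost in the step `CC(=O)[c:8]1nc[cH:2][n:1][n:6]1.c1ccc(C[C:7]#[CH:4])nc1>>CC(=O)[c:8]1nc[cH:2][cH:4][c:7]1Cc1ccccn1.[N:1]#[N:6]`, and how does this step stand within its class?

C8 of the triazine reactant lies between N6 and the unlabelled ring nitrogen and carries an acetyl group. C2 is bonded to N1 and to an unlabelled ring carbon, and carries a hydrogen. N1 and N6 are neighbours in this six-membered ring. The other reactant is a terminal alkyne: C4 carries a hydrogen, and C7 carries a methylene group that links it to the carbon next to the nitrogen of a pyridine ring.

The step drawn here, read from left to right, is a Diels-Alder reaction of a triazine or pyridazine with an alkyne in which dinitrogen leaves in the same kinetic step. From the saddle point the path followed at this level leads down to the aromatic ring and dinitrogen; at the bicyclic adduct's geometry, far below the saddle point, it crosses a nearly flat shelf, falling only a little, without stopping at a minimum: on this path cycloaddition and loss of dinitrogen are one step.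

The product side holds two molecules. One is a new pyridine ring built from C8, C7, C4, C2 and the two unlabelled ring atoms of the triazine, joined through the methylene group to the pyridine ring of the alkyne. The other is dinitrogen, made of N1 and N6. The new bonds are C8-C7 and C2-C4, each joining a ring carbon of the triazine to one end of the alkyne. C8 bonds to the substituted alkyne carbon and C2 to the carbon that bears hydrogen, which places the acetyl and methylene groups on neighbouring ring carbons of the product. C8-N6 and N1-C2 are lost, and these two breaks free N1 and N6 from the ring. N6-N1 is the triple bond of dinitrogen on the product side. C7-C4, triple in the alkyne, is a ring bond of the new pyridine.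

One set of geometries, optimised at B3LYP-D3(BJ)/def2-SVP, serves both levels; by reaction energy is meant the difference between the separate, relaxed molecules of the two sides; all energies are electronic energies in the gas phase. This step's reaction energy reads -105.3 kcal/mol at B3LYP-D3(BJ)/def2-SVP and -105.1 kcal/mol at ωB97M-V/def2-TZVP: a shift of +0.2 kcal/mol. Within the class, over 296 counted steps, the shift has its median at -1.8 kcal/mol; -2.9 kcal/mol to -1.0 kcal/mol holds eight of ten; this step is among those counted and lies over that span. As to a further step of the class, take 1.8 kcal/mol off its reaction energy at B3LYP-D3(BJ)/def2-SVP to estimate the one at ωB97M-V/def2-TZVP, with a margin of 1.1 kcal/mol (how far that span reaches from its median); what the margin covers is the shift's spread among the counted steps, not the error of either level; the margin, 1.1 kcal/mol, is more than half of the median's 1.8 kcal/mol: the rule tells which way the reaction energy shifts rather than by how much. On this step: -105.3 kcal/mol less 1.8 kcal/mol gives -107.1 kcal/mol; the value computed at ωB97M-V/def2-TZVP is -105.1 kcal/mol, 2.0 kcal/mol away, outside the margin; without the median shift the two values lie 0.2 kcal/mol apart: on this step the rule widens the gap.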